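`O=C[C:9]([CH:5]=[CH2:3])=[CH2:4].C/[N:2]=[CH:8]/C1OCCO1`

The bonds to be made are C4-C8 and C3-N2, and the drawn reaction shows where they go: `O=C[C:9]([CH:5]=[CH2:3])=[CH2:4].C/[N:2]=[CH:8]/C1OCCO1>>C[N:2]1[CH2:3][CH:5]=[C:9](C=O)[CH2:4][C@@H:8]1C1OCCO1`. The step drawn here, read from left to right, is a hetero-Diels-Alder reaction of a diene with a heterodienophile. The diene `[CH2:3]=[CH:5][C:9](=[CH2:4])C=O` supplies C3, C5, C9 and C4, and the heterodienophile `C/[N:2]=[CH:8]/C1OCCO1` supplies N2 and C8. In the same step, C8-N2, C4-C9 and C5-C3 each drop to a single bond, and C9-C5 rises to a double bond. These six atoms form one ring in the product `C[N:2]1[CH2:3][CH:5]=[C:9](C=O)[CH2:4][C@@H:8]1C1OCCO1`. The formyl group stays on C9, the methyl group on N2, and the five-membered ring with its two oxygens on C8.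

The saddle point and the minima on both sides were optimised at B3LYP-D3(BJ)/def2-SVP, and every other level here is a single point on those geometries. At the saddle point the reacting atoms form a ring of six atoms, and the shape is endo. How high is the barrier at the level of the geometries, what reaction energy goes with it, and how far do these numbers differ at the other levels?

What follows is electronic energy at B3LYP-D3(BJ)/def2-SVP in the gas phase, with each barrier counted from the separated molecules, wherever nothing else is named. The starting figure is a barrier that comes to 14.0 kcal/mol above the separated molecules, in electronic energy at B3LYP-D3(BJ)/def2-SVP in the gas phase. Beside it stands a reaction energy that comes to -41.2 kcal/mol between the separate, relaxed molecules of the two sides, in electronic energy at B3LYP-D3(BJ)/def2-SVP in the gas phase.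

The first single point keeps the basis set of the geometries and yields a barrier that comes to 27.0 kcal/mol above the separated molecules, in electronic energy at B3LYP/def2-SVP//B3LYP-D3(BJ)/def2-SVP in the gas phase. For the whole step it has a reaction energy that comes to -31.5 kcal/mol between the separate, relaxed molecules of the two sides, in electronic energy at B3LYP/def2-SVP//B3LYP-D3(BJ)/def2-SVP in the gas phase. In electronic energy in the gas phase, the change from B3LYP-D3(BJ)/def2-SVP to B3LYP/def2-SVP//B3LYP-D3(BJ)/def2-SVP raises the barrier, counted from the separated molecules, by 13.0 kcal/mol.

The next single point changes only the basis set and yields a barrier that comes to 19.9 kcal/mol above the separated molecules, in electronic energy at B3LYP-D3(BJ)/def2-TZVP//B3LYP-D3(BJ)/def2-SVP in the gas phase. The step then carries a reaction energy that comes to -31.7 kcal/mol between the separate, relaxed molecules of the two sides, in electronic energy at B3LYP-D3(BJ)/def2-TZVP//B3LYP-D3(BJ)/def2-SVP in the gas phase. In electronic energy in the gas phase, the change from B3LYP-D3(BJ)/def2-SVP to B3LYP-D3(BJ)/def2-TZVP//B3LYP-D3(BJ)/def2-SVP raises the barrier, counted from the separated molecules, by 5.9 kcal/mol.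

A second functional comes next, on two basis sets. The first of the pair yields a barrier that comes to 16.0 kcal/mol above the separated molecules, in electronic energy at M06-2X/6-31G(d)//B3LYP-D3(BJ)/def2-SVP in the gas phase, and the step carries a reaction energy that comes to -45.7 kcal/mol between the separate, relaxed molecules of the two sides, in electronic energy at M06-2X/6-31G(d)//B3LYP-D3(BJ)/def2-SVP in the gas phase. In electronic energy in the gas phase, the change from B3LYP-D3(BJ)/def2-SVP to M06-2X/6-31G(d)//B3LYP-D3(BJ)/def2-SVP raises the barrier, counted from the separated molecules, by 2.0 kcal/mol. The other of the pair yields a barrier that comes to 18.5 kcal/mol above the separated molecules, in electronic energy at M06-2X/6-311+G(d,p)//B3LYP-D3(BJ)/def2-SVP in the gas phase, and the step carries a reaction energy that comes to -41.4 kcal/mol between the separate, relaxed molecules of the two sides, in electronic energy at M06-2X/6-311+G(d,p)//B3LYP-D3(BJ)/def2-SVP in the gas phase. In electronic energy in the gas phase, the change from B3LYP-D3(BJ)/def2-SVP to M06-2X/6-311+G(d,p)//B3LYP-D3(BJ)/def2-SVP raises the barrier, counted from the separated molecules, by 4.5 kcal/mol.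

A third functional remains, and it yields a barrier that comes to 17.2 kcal/mol above the separated molecules, in electronic energy at PBE0-D3(BJ)/def2-TZVP//B3LYP-D3(BJ)/def2-SVP in the gas phase. For the step it has a reaction energy that comes to -43.1 kcal/mol between the separate, relaxed molecules of the two sides, in electronic energy at PBE0-D3(BJ)/def2-TZVP//B3LYP-D3(BJ)/def2-SVP in the gas phase. In electronic energy in the gas phase, the change from B3LYP-D3(BJ)/def2-SVP to PBE0-D3(BJ)/def2-TZVP//B3LYP-D3(BJ)/def2-SVP raises the barrier, counted from the separated molecules, by 3.2 kcal/mol.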